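`o1[cH:3][cH:4][cH:6][cH:7]1.COC(=O)[C:9](F)=[CH2:1]`

This case pairs two additions that differ in one group. Each starts from furan, `[cH:6]1[cH:4][cH:3]o[cH:7]1`, and an alkene with an ester group and a halogen on the same carbon, C9, while the other alkene carbon, C1, is a methylene end. The fluoro member uses `[CH2:1]=[C:9](F)C(=O)OC` and the bromo member uses `[CH2:1]=[C:9](Br)C(=O)OC`. C3-C1 and C7-C9 form in the same step, and the furan oxygen ends up as a bridge between C3 and C7, as in the fluoro product `COC(=O)[C@@:9]1(F)[CH2:1][C@H:3]2[CH:4]=[CH:6][C@@H:7]1O2`. C4-C6 rises to a double bond, while C3-C4, C6-C7 and C1-C9 drop to single bonds. The halogen stands directly on C9, an atom that gains a bond, beside the ester group. Both transition states are endo, with the ester carbonyl group s-cis to the C1-C9 double bond and the reacting atoms in a ring of six.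

From the structures alone, the forecaster reasoned that fluorine would pull electron density through the bonds and also give its lone pair back into the alkene. That back-donation would partly cancel the activation by the ester group and leave C9 less electrophilic, though the forecaster probably mistook C9 for the electrophilic end, which in this alkene is C1. Bromine was thought to donate its lone pair poorly and to polarize readily around C9. The heavier halogen should also make it somewhat easier to pyramidalize C9. The forecaster concluded that the bromo member should have the lower barrier, and it reasoned that the ester group would limit the gap between the two members.

Barriers are counted from the separated molecules; unless something else is named they are given in electronic energy, in the gas phase, at ωB97M-V/def2-TZVP//B3LYP-D3(BJ)/def2-SVP. On the barriers themselves, the blind forecast that the bromo member would have the lower barrier holds: the barrier in electronic energy above the separated molecules at ωB97M-V/def2-TZVP//B3LYP-D3(BJ)/def2-SVP in the gas phase for the fluoro member, 20.4 kcal/mol, is higher than that for the bromo member, 18.0 kcal/mol. In the calculation, the barrier in electronic energy above the separated molecules at ωB97M-V/def2-TZVP//B3LYP-D3(BJ)/def2-SVP in the gas phase of the bromo member lies 2.4 kcal/mol below that of the fluoro member. The blind forecast of 1.3 kcal/mol for the gap by which the bromo member would lie below the other, both barriers taken in electronic energy above the separated molecules at ωB97M-V/def2-TZVP//B3LYP-D3(BJ)/def2-SVP in the gas phase, came out 1.1 kcal/mol too small, which counts as a hit.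

The transition states come next. Bond orders are Wiberg bond orders in the IAO basis and charges are IAO charges, at B3LYP-D3(BJ)/def2-SVP. The transition state is central in both members, and the two members are about the same in the mean share of their change in bond order that the two forming bonds have made and the charge on C3, all at the transition state. Attention then goes to the new bond at the halogen's carbon, C7-C9, and to its partner C3-C1. At the transition state of the bromo member, C3-C1 is further along than C7-C9. For the evenness of the bond changes, the synchronicity at the transition state of the fluoro member, 0.75, is larger than that at the transition state of the bromo member, 0.62. At the end of the step, the reaction energy in electronic energy between the separate, relaxed molecules of the two sides at ωB97M-V/def2-TZVP//B3LYP-D3(BJ)/def2-SVP in the gas phase for the bromo member, -15.3 kcal/mol, is lower than that for the fluoro member, -13.6 kcal/mol.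

The charges on the two alkene carbons remain. Of these, C9 holds the halogen: the charge on C9 at the transition state of the bromo member, -0.17 e, is more negative than that at the transition state of the fluoro member, 0.19 e. At the methylene end, the charge on C1 at the transition state of the bromo member, -0.25 e, is more positive than that at the transition state of the fluoro member, -0.30 e. Does the charge on C1 at the transition state go along with the barrier here?

In this pair the lower barrier in electronic energy above the separated molecules at ωB97M-V/def2-TZVP//B3LYP-D3(BJ)/def2-SVP in the gas phase goes with the less negative charge on C1 at the transition state.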